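Start with what the drawing shows. In `N#[C:4][N:1](N)N[CH:7]=[O:5]`, N1 carries three things: the cyano group through C4, an amino group, and a nitrogen bearing one hydrogen that leads on to the formyl carbon C7. C7 has its own hydrogen and a double bond to O5. N1 and C7 are therefore separated by one nitrogen, and the cyano carbon C4 sits on N1, with O5 at the other end of the chain.

The product is `N#[C:4][O:5][CH:7]1N[N:1]1N`. Here N1 and C7 are joined, so a three-membered ring of two nitrogens and one carbon has closed. The amino group is still on N1. The cyano group has left N1 and now hangs on O5, which is bound to the ring carbon by a single bond.

Written out bond by bond, N1-C7 forms and C4-O5 forms, N1-C4 breaks, and C7-O5 drops to a single bond. All of this happens in the same step. At the saddle point the reacting atoms N1, C4, O5 and C7 form a ring of four atoms: the cyano carbon passes from nitrogen to oxygen while nitrogen takes hold of the carbonyl carbon.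

Two questions are open for anyone thinking of using such a step. How high is the barrier for this swap? And how much does the answer depend on the level at which the energy is evaluated? A word on conventions comes before any number: energies are given in electronic energy at B3LYP-D3(BJ)/def2-SVP in the gas phase, unless something else is named, and a barrier is counted from the minimum at the reactant end of the path.

For the climb itself, the calculation finds a barrier in electronic energy above the minimum at the reactant end of the path at B3LYP-D3(BJ)/def2-SVP in the gas phase that comes to 89.4 kcal/mol. The other end of the path comes with a reaction energy of 43.4 kcal/mol in electronic energy between the minima at the two ends of the path at B3LYP-D3(BJ)/def2-SVP in the gas phase.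

What does the dispersion term contribute here? Leaving it out yields a barrier in electronic energy above the minimum at the reactant end of the path at B3LYP/def2-SVP//B3LYP-D3(BJ)/def2-SVP in the gas phase that comes to 89.5 kcal/mol, along with a reaction energy of 42.5 kcal/mol in electronic energy between the minima at the two ends of the path at B3LYP/def2-SVP//B3LYP-D3(BJ)/def2-SVP in the gas phase. As for the difference, at B3LYP-D3(BJ)/def2-SVP, in electronic energy, the D3(BJ) dispersion term moves the barrier, counted from the minimum at the reactant end of the path, by 0.0 kcal/mol, which counts as about the same.

The remaining level has another functional and another basis set. It returns a barrier in electronic energy above the minimum at the reactant end of the path at M06-2X/def2-TZVP//B3LYP-D3(BJ)/def2-SVP in the gas phase that comes to 82.8 kcal/mol, and for the product side a reaction energy of 34.1 kcal/mol in electronic energy between the minima at the two ends of the path at M06-2X/def2-TZVP//B3LYP-D3(BJ)/def2-SVP in the gas phase. Set against the geometry's own level, in electronic energy in the gas phase, the change from B3LYP-D3(BJ)/def2-SVP to M06-2X/def2-TZVP//B3LYP-D3(BJ)/def2-SVP lowers the barrier, counted from the minimum at the reactant end of the path, by 6.7 kcal/mol.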